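Groups on the reacting atoms, read straight off the drawing: `C[C:7]#[N+:3][CH2-:4].C[C:2]#[C:9]c1ccc(C#N)cc1>>C[C:7]1=[N:3][CH2:4][C:9](c2ccc(C#N)cc2)=[C:2]1C`. The step drawn here, read from left to right, is a 1,3-dipolar cycloaddition of a nitrile ylide to an alkyne.

The ylide is a chain of three atoms, C7, N3 and C4. C7 carries a methyl group and is triple-bonded to N3, which bears the formal plus charge. C4 is a methylene end with the formal minus charge and two hydrogens. The alkyne is internal and its two ends differ: C2 carries a methyl group, and C9 carries a phenyl ring with a cyano group para to C9.

Two bonds form, and the drawing fixes the pairing. C7-C2 forms between the methyl-bearing carbon of the ylide and the methyl-bearing carbon of the alkyne. C4-C9 forms between the methylene end and the aryl-bearing carbon.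

New in the product is a five-membered ring of C7, N3, C4, C9 and C2, and both formal charges are gone. C2-C9, triple in the alkyne, is now the ring's carbon-carbon double bond, and the carbon-nitrogen triple bond of the ylide is now a ring double bond at C7. C7 and C2 each bear a methyl group, C9 bears the cyanophenyl ring, and C4 is a neutral ring methylene between N3 and C9.

The geometries come from B3LYP-D3(BJ)/def2-SVP; the barriers, electronic energies in the gas phase, count from the complex of the two partners. From B3LYP/def2-SVP to B3LYP-D3(BJ)/def2-SVP this step's barrier goes from 12.3 kcal/mol to 11.0 kcal/mol: by -1.3 kcal/mol. Over 42 steps of the class, computed alike, that change has a median of -1.7 kcal/mol; its middle eight tenths run from -2.8 kcal/mol to -0.5 kcal/mol: this step lies inside that span. For a next step of this class computed alike: add the class's median to the barrier at B3LYP/def2-SVP and allow for 1.2 kcal/mol: in eight of ten or more of these steps the sum lay that near the barrier at B3LYP-D3(BJ)/def2-SVP. Left as it stands, this step's 12.3 kcal/mol at B3LYP/def2-SVP lies 1.3 kcal/mol from its barrier at B3LYP-D3(BJ)/def2-SVP; the class's median added gives a sum of 10.6 kcal/mol, 0.4 kcal/mol away: within the allowance. The 42 steps counted include this step.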